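We begin at the reactant end of the path, with every bond still as drawn. Here is the whole step on the board: `[F:9][C:6][F:5].CC(C)(c1ccccc1)[C:4]#[CH:2]>>CC(C)(c1ccccc1)[C:4]1=[CH:2][C@@:6]1([F:9])[F:5]`. On the left stands `[F:9][C:6][F:5]`, and we read off at once that C6 has just two bonds, one to F5 and one to F9. Next to it stands `CC(C)(c1ccccc1)[C:4]#[CH:2]`. Its triple bond joins C2 to C4; C2 carries a hydrogen, and C4 carries a carbon that bears two methyl groups and a phenyl ring. As drawn, from left to right, this step is an addition of a singlet carbene to an alkyne (a cyclopropene forms).

Let us read the drawing from left to right. On the right, in `CC(C)(c1ccccc1)[C:4]1=[CH:2][C@@:6]1([F:9])[F:5]`, C6 is joined to both C2 and C4, so C6-C2 forms and C6-C4 forms, and C2-C4 drops to a double bond. The structure on the right holds a three-membered ring. The hydrogen stays on C2, the carbon with its methyl groups and phenyl ring stays on C4, and both fluorines stay on C6. Three atoms are in play, then: C6 from the one molecule, C2 and C4 from the other. Those are the atoms we watch as we walk along the path.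

Two conventions go up in the corner of the board. The level is B3LYP-D3(BJ)/def2-SVP in the gas phase, the energies are given in electronic energy and a barrier is counted from the complex of the two partners, unless something else is named. Charges are IAO charges and bond orders are Wiberg bond orders in the IAO basis.

We hold C6, C2 and C4 in view: once 25% of the stretch of the path in which the bonds change lies behind, the electronic energy at B3LYP-D3(BJ)/def2-SVP in the gas phase has come to 7.5 kcal/mol above the complex of the two partners; C6-C2 measures 2.67 Å (bond order 0.15), C6-C4 measures 2.31 Å (0.15).

Where does the transition state lie? The transition state comes at 44% of the stretch of the path in which the bonds change. How high does it stand? The calculation gives a barrier of 10.0 kcal/mol in electronic energy above the complex of the two partners at B3LYP-D3(BJ)/def2-SVP in the gas phase. Beside that number stands a barrier of 14.8 kcal/mol in electronic energy above the complex of the two partners at ωB97M-V/def2-TZVP//B3LYP-D3(BJ)/def2-SVP in the gas phase.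

What do C6-C2 and C6-C4 measure at the transition state? Once 44% of the stretch of the path in which the bonds change lies behind, the electronic energy at B3LYP-D3(BJ)/def2-SVP in the gas phase has come to 10.0 kcal/mol above the complex of the two partners; C6-C2 measures 2.49 Å (bond order 0.35), C6-C4 measures 1.96 Å (0.40). How far, in bond order, have the two forming bonds come at that saddle point? At the transition state the two forming bonds stand, on average, at 37% of their change in bond order; under 40% counts as early and over 60% as late, so it is early; the per cent of the stretch measures something else, the place on the way. Along the path the bonds change in one stage.

We walk on along the path and look at C6-C2 and C6-C4 once more: once 98% of the stretch of the path in which the bonds change lies behind, the electronic energy at B3LYP-D3(BJ)/def2-SVP in the gas phase has come to 25.1 kcal/mol below the complex of the two partners; C6-C2 measures 1.73 Å (bond order 0.87), C6-C4 measures 1.42 Å (1.04). The point at 98% of that stretch is not the path's end: its energy stands 28.5 kcal/mol above the minimum at the product end of the path. The step comes out with a reaction energy that comes to -53.6 kcal/mol in electronic energy between the minima at the two ends of the path at B3LYP-D3(BJ)/def2-SVP in the gas phase.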